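`Clc1ccccc1[C:7]([CH:5]=[C:9]=[O:2])=[O:1].FC(F)(F)[CH:6]=[O:10]>>FC(F)(F)[C@H:6]1[O:1][C:7](c2ccccc2Cl)=[CH:5][C:9](=[O:2])[O:10]1`

`Clc1ccccc1[C:7]([CH:5]=[C:9]=[O:2])=[O:1].[CH2:6]=[O:10]>>Clc1ccccc1[C:7]1=[CH:5][C:9](=[O:2])[O:10][CH2:6][O:1]1`

The two reactions shown share their class: either one, taken from left to right as drawn, is a [4+2] cycloaddition of an alpha-oxoketene with a carbonyl compound to a 1,3-dioxin-4-one.

The single change between the two structures lies on C6: the trifluoromethyl member has a trifluoromethyl group on this carbon where the hydrogen member has a hydrogen atom. Each left-hand side holds two molecules. One is the same alpha-oxoketene in both members, with a chlorophenyl ring on C7, C7 double-bonded to O1 and joined to C5, and C5, C9 and O2 linked by cumulated double bonds. The other is the carbonyl compound, with C6 double-bonded to O10. Each right-hand side holds one molecule with a six-membered ring. Its ring atoms run O1, C7, C5, C9, O10, C6 and back to O1. The right-hand side has two bonds that the left-hand side lacks: O1-C6 and C9-O10 form. No connection between atoms is gone. O1-C7 drops to a single bond, C5-C9 drops to a single bond, C6-O10 drops to a single bond, and C7-C5 rises to a double bond. The changed group stands directly on C6, an atom whose bonds change, on both sides: on the left at the carbonyl carbon, on the right at the ring carbon between O1 and O10. In the trifluoromethyl member's product C6 is a stereocentre as drawn; in the hydrogen member's product it is a methylene carbon.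

At neither level is a structure relaxed again: reactants and products stand as optimised at B3LYP-D3(BJ)/def2-SVP; neither the kind of energy nor the medium changes: each number is an electronic reaction energy in the gas phase; both reaction energies are defined alike: the difference between the separate, relaxed molecules of the two sides, with the left-hand side subtracted; a difference of 1.0 kcal/mol or less is too close to call; above that, the lower reaction energy is the more negative or less positive one. At B3LYP-D3(BJ)/def2-SVP the reaction energy of the trifluoromethyl member is -36.4 kcal/mol and that of the hydrogen member -36.4 kcal/mol: to the tenth the two values agree, too close to call. The trifluoromethyl member has a reaction energy of -27.5 kcal/mol at B3LYP-D3(BJ)/def2-TZVP, the hydrogen member one of -30.0 kcal/mol: the hydrogen member is lower in reaction energy by 2.5 kcal/mol. Run the hydrogen member's reaction forwards and the trifluoromethyl member's backwards, on paper: the energy of that exchange is the hydrogen member's reaction energy less the trifluoromethyl member's. Putting B3LYP-D3(BJ)/def2-TZVP in place of B3LYP-D3(BJ)/def2-SVP shifts the trifluoromethyl member's reaction energy by +8.9 kcal/mol and the hydrogen member's by +6.4 kcal/mol: the difference goes from 0.0 kcal/mol to -2.5 kcal/mol, a change of 2.5 kcal/mol. From 468 reactions of this class 824 pairs were formed and counted: one reaction energy shifts by 7.5 kcal/mol and a pair's difference by 0.5 kcal/mol (median sizes); in eight pairs out of ten the difference changes by 1.0 kcal/mol at most; ranking is possible at B3LYP-D3(BJ)/def2-SVP for 551 pairs: at B3LYP-D3(BJ)/def2-TZVP the ranking comes out the same in 502, opposite in none, too close to call in 49; this pair was itself counted. Given a further pair from this class, the difference at B3LYP-D3(BJ)/def2-SVP is kept as the estimate at B3LYP-D3(BJ)/def2-TZVP, with 1.0 kcal/mol either way covering eight cases out of ten; the lower member stays the lower in 502 of 551 pairs that can be ranked; one reaction energy alone shifts by 7.5 kcal/mol in the median, at least double the 0.5 kcal/mol of a difference; what is measured is the change of level, not the error of either level. Carried over unchanged, this pair's difference would be off by 2.5 kcal/mol, outside the 1.0 kcal/mol allowed; the call is too close at B3LYP-D3(BJ)/def2-SVP; at B3LYP-D3(BJ)/def2-TZVP the lower reaction energy belongs to the hydrogen member.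

How often such an estimate holds was counted on some computed cases of the class; for further cases it may hold less often.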